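`CS[C:9](=[S:2])[O:3][C@@H:5](C)[CH2:7]CCOC(C)=O>>CS[C:9]([SH:2])=[O:3].CC(=O)OCC/[CH:7]=[CH:5]\C`

`CS[C:9](=[S:2])[O:3][C@@H:5](C)[CH2:7]Cc1cccnc1>>CS[C:9]([SH:2])=[O:3].C/[CH:5]=[CH:7]\Cc1cccnc1`

As drawn, from left to right, either reaction is a Chugaev elimination.

The two reactants differ in one group: the acetoxymethyl member carries an acetoxymethyl group where the 3-pyridyl member carries a 3-pyridyl ring. That group stands on the methylene carbon attached to C7, one carbon away from the reacting atoms, and is bonded to none of them. Each reactant is a methyl xanthate of a secondary alcohol: C9 bears a methylsulfanyl group, the thione sulfur S2 and the oxygen O3, and O3 links C9 to C5. C5 carries a methyl group and a hydrogen and is bonded to C7, which holds the hydrogen H7. In both reactions H7-S2 forms, while H7-C7 and C5-O3 break. C7-C5 rises to a double bond, O3-C9 rises to a double bond, and C9-S2 drops to a single bond. At the transition state the reacting atoms form a ring of six atoms. Both reactions give one sulfur product, in which C9 carries the carbonyl oxygen O3, the thiol sulfur S2 and the methylsulfanyl group. The other product is a cis alkene with a methyl group on C5. In the acetoxymethyl member, C7 of this alkene carries a two-carbon chain ending in an acetate ester; in the 3-pyridyl member, it carries a methylene group bonded to the pyridine ring.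

A barrier means, for both members, the height above the reactant at its lowest located minimum; each structure is the one optimised at B3LYP-D3(BJ)/def2-SVP, whatever the level of its energy; every barrier below is an electronic energy in the gas phase; gaps of 1.0 kcal/mol or less are left uncalled. The barriers at B3LYP-D3(BJ)/def2-SVP are 36.7 kcal/mol for the acetoxymethyl member and 38.2 kcal/mol for the 3-pyridyl member: the acetoxymethyl member has the lower barrier, by 1.5 kcal/mol. At B3LYP-D3(BJ)/def2-TZVP, the acetoxymethyl member has a barrier of 34.3 kcal/mol and the 3-pyridyl member one of 36.7 kcal/mol; the gap is 2.4 kcal/mol, and the lower barrier is the acetoxymethyl member's. The change from B3LYP-D3(BJ)/def2-SVP to B3LYP-D3(BJ)/def2-TZVP moves the acetoxymethyl member's barrier by -2.4 kcal/mol and the 3-pyridyl member's by -1.5 kcal/mol; with its sign, as the 3-pyridyl member's barrier less the acetoxymethyl member's, the gap reads +1.5 kcal/mol and then +2.4 kcal/mol: a move of 0.9 kcal/mol. Taking the counted pairs of the class together, 117 pairs of 137 reactions, a gap moves by 0.6 kcal/mol in the median where a barrier moves by 1.8 kcal/mol (sizes alone), and by 1.1 kcal/mol or less in eight pairs of ten; among the 85 pairs with a called gap at B3LYP-D3(BJ)/def2-SVP the order is the same at B3LYP-D3(BJ)/def2-TZVP for 68, the other way round for none and too close to call for 17; this pair is one of those counted. As for a further pair of this class, the gap at B3LYP-D3(BJ)/def2-SVP carries over to B3LYP-D3(BJ)/def2-TZVP as it is, within 1.1 kcal/mol in eight cases of ten; a single barrier is another matter: its median move, 1.8 kcal/mol, is at least twice the gap's, 0.6 kcal/mol; these numbers leave aside how near either level comes to the truth. This pair's own move of the gap, 0.9 kcal/mol, lies within the 1.1 kcal/mol that covers eight cases of ten; the pair's order holds: the acetoxymethyl member has the lower barrier at B3LYP-D3(BJ)/def2-SVP and at B3LYP-D3(BJ)/def2-TZVP.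

How often such an estimate holds was counted on some computed cases of the class; for further cases it may hold less often.

Outside that comparison, on the same geometries, the more reliable ωB97M-V/def2-TZVP gives barriers of 45.1 kcal/mol for the 3-pyridyl member and 42.0 kcal/mol for the acetoxymethyl member.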